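`C[C:7]#[N+:3][C-:1](c1ccccc1Cl)[CH:5]=[CH2:8]`

A methyl group stands on C7 and an ortho-chlorophenyl group on C1 in the reaction as drawn, `C[C:7]#[N+:3][C-:1](c1ccccc1Cl)[CH:5]=[CH2:8]>>C[C:7]1=[N:3][C:1](c2ccccc2Cl)=[CH:5][CH2:8]1`. As drawn, from left to right, this step is a 1,5-electrocyclisation of a C-vinyl nitrile ylide.

In the reactant, C7 carries its methyl group and is joined to N3 by a triple bond. N3 bears the formal positive charge and has two neighbours, C7 and C1, with no substituent of its own. C1 bears the formal negative charge and holds two carbon groups besides N3: the ortho-chlorophenyl group, whose chlorine stands on the ring carbon next to the point of attachment, and the vinyl group. That vinyl group consists of C5 and C8. C5 is the inner carbon, with one hydrogen, and C8 is an unsubstituted methylene end with two hydrogens. Read along the chain, the reacting atoms are C7, N3, C1, C5 and C8, so the methyl-bearing carbon stands at one end and the methylene carbon at the other, with nitrogen and the aryl-bearing carbon between them.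

The product carries no formal charges and contains a five-membered ring that holds one nitrogen atom. Going round, its ring atoms are C7, N3, C1, C5 and C8. One bond forms as drawn: C7-C8, the new bond between the methyl-bearing carbon and the methylene end, closes the ring. No bond breaks as drawn. C1-C5 rises to a double bond, and C5-C8 drops to a single bond. C7-N3 goes from the triple bond of the reactant to the double bond of the product. No hydrogen changes its place: C5 keeps its one hydrogen, and C8 keeps its two as a ring methylene group. The methyl group remains on C7, and the ortho-chlorophenyl group remains on C1, which is now a ring carbon joined to N3 and doubly bonded to C5.

Counted from the minimum at the reactant end of the path, the energies are electronic, at B3LYP-D3(BJ)/def2-SVP in the gas phase; how far a bond has come is measured by the share made of its change in Wiberg bond order from end to end of the path. This step's barrier is 11.8 kcal/mol and its reaction energy -40.7 kcal/mol. The saddle point in numbers: C7-C8 2.41 Å (bond order 0.31). The forming bond has come 25% of its way at the saddle point; the 66 steps of its class computed alike show a median of 25%, eight of ten between 24% and 25%: this step lies at the upper edge of that span, within a point of its end. Cut in two at their median reaction energy, -42.9 kcal/mol, these steps stand so: the more downhill half has its saddle points at a median of 24%, the other half at 25%: within a point of each other: in this class the two halves do not part; this step is of the less downhill half. Three classes, computed alike and ordered by their median reaction energies, each with that median and, behind it, the median of how far the bonds have come at its saddle points: this step's class, 66 steps: -42.9 kcal/mol, 25%; a 1,3-dipolar cycloaddition of an azide to an alkene, 470 steps: -20.4 kcal/mol, 35%; a five-centre loss of nitrous acid from a nitroalkane, 37 steps: +18.9 kcal/mol, 61%. Within one point of the median of this step's class: there lie eight of ten or more of its steps, and so much a next step of the class has to allow for. On the same geometries the more reliable ωB97M-V/def2-TZVP gives this step a reaction energy of -51.1 kcal/mol. At ωB97M-V/def2-TZVP the median reaction energy for this step's class would be about -51 kcal/mol in place of -42.9 kcal/mol.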